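The bonds to make and break are those of `CN1[CH2:7][C:8](c2ccccc2F)=[C:6](C)[CH2:5]1>>Cn1[cH:7][c:8](-c2ccccc2F)[c:6](C)[cH:5]1.[H][H]`: H7-H5 is made, H7-C7 and C5-H5 are broken. As drawn, from left to right, this step is a loss of dihydrogen from a five-membered ring (a 1,4-elimination across the ring).

The reactant `C[C:6]1=[C:8](c2ccccc2F)[CH2:7]N(C)[CH2:5]1` is a five-membered ring holding one nitrogen and four carbons. The nitrogen carries a methyl group and is bonded to C7 and to C5, the two ring methylene carbons. C7 bears H7 and a second hydrogen. C5 bears H5 and a second hydrogen. These second hydrogens are absent from the list of bonds that change, one remaining on each carbon. C7 and C5 are linked two ways round the ring: through the nitrogen alone, and through C8 and C6. The ring's one double bond is C8-C6. C8 carries a phenyl ring with a fluorine on the carbon next to the point of attachment, and C6 carries a methyl group. Neither C8 nor C6 has a hydrogen of its own. The two hydrogens that leave therefore stand on the two carbons flanking the nitrogen, one on each. The methyl groups and the fluorine-bearing phenyl ring stay attached as drawn.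

The organic product is `C[c:6]1[cH:5]n(C)[cH:7][c:8]1-c1ccccc1F`, a pyrrole built on the same five ring atoms. C7-C8 rises to a double bond, C6-C5 rises to a double bond, and C8-C6 drops to a single bond. C7 and C5 now bear one hydrogen each. The second product is `[H][H]`, made of H7 and H5.

Electronic energies in the gas phase, barriers from the reactant at its lowest located minimum; both levels on geometries from B3LYP-D3(BJ)/def2-SVP. 45.6 kcal/mol at B3LYP-D3(BJ)/def2-SVP, 46.6 kcal/mol at B3LYP-D3(BJ)/def2-TZVP: this step's barrier moves by +1.0 kcal/mol between the two. The class's own record, 149 steps computed alike: a median move of +0.9 kcal/mol, eight of ten from +0.3 kcal/mol to +1.7 kcal/mol: this step lies inside that span. For a next step of this class computed alike: add the class's median to the barrier at B3LYP-D3(BJ)/def2-SVP and allow for 0.8 kcal/mol: so near the sum came to the barrier at B3LYP-D3(BJ)/def2-TZVP in eight of ten or more of these steps. For this step too the sum came within the allowance: 46.5 kcal/mol, 0.1 kcal/mol from its barrier at B3LYP-D3(BJ)/def2-TZVP.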